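What is the barrier of the step below, how long are its two changing bonds at the transition state, and where on the path does that transition state stand? The forecaster saw the structures, the bonds that change, the level, the medium and what was asked; it saw no number of the calculation.

The step as drawn is `O=[N+]([O-])c1cccc([C:1]([CH2:4][CH2:8][CH:7]=[CH2:3])=[CH2:5])c1>>O=[N+]([O-])c1cccc([C:1](=[CH2:4])[CH2:5][CH2:3][CH:7]=[CH2:8])c1`. The step drawn here, read from left to right, is a Cope rearrangement. The molecules on the two sides of this step are the same, though atoms have changed places: the step is degenerate.

Read from the drawing, the reactant has a benzene ring with a nitro group on it, and the nitro group stands meta to the ring carbon joined to C1. C1 carries that ring, a double bond to C5 and a single bond to C4. From C4 the chain runs through C8 to C7, and C7 is double-bonded to the terminal carbon C3. On the product side, C1 is double-bonded to C4 and single-bonded to C5, the chain runs from C5 through C3 to C7, and C7 is double-bonded to C8. C3-C5 forms and C8-C4 breaks. C7-C8 rises to a double bond and C3-C7 drops to a single bond. C4-C1 rises to a double bond and C1-C5 drops to a single bond.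

The forecaster reasoned that the aryl group on C1 stays conjugated with a double bond at C1 on both sides of the step. The forecaster concluded that the step should have no thermodynamic drive, so the transition state should lie close to the midpoint of the path. The forecaster pictured a chair transition state with partial bonds at both ends of the six carbons. The forecaster reasoned that the aryl group should stabilise radical-like character on C1 as the array tightens. The meta nitro group was thought to help a little through inductive withdrawal. The forecaster judged that the net effect should be a modest lowering of the barrier relative to the unsubstituted diene. The same aryl group should compress the two partial bonds slightly, and the forecaster expected them to be nearly equal in length.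

Now the calculation. The setting, unless another is named: electronic energy, ωB97M-V/def2-TZVP//B3LYP-D3(BJ)/def2-SVP, the gas phase, with a barrier measured from the minimum at the reactant end of the path. The energy balance of the step is a 0.1 kcal/mol reaction energy at ωB97M-V/def2-TZVP//B3LYP-D3(BJ)/def2-SVP in the gas phase, in electronic energy, between the minima at the two ends of the path. The climb to the transition state comes out as a barrier of 36.1 kcal/mol at ωB97M-V/def2-TZVP//B3LYP-D3(BJ)/def2-SVP in the gas phase, in electronic energy, above the minimum at the reactant end of the path. The blind forecast of 30.0 kcal/mol for the barrier in electronic energy above the minimum at the reactant end of the path at ωB97M-V/def2-TZVP//B3LYP-D3(BJ)/def2-SVP in the gas phase proved 6.1 kcal/mol too low.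

At the transition state the reacting atoms form a ring of six atoms, in the chair shape. On the forming side the calculation has C3-C5 measuring 1.54 Å at the product end of the path and C3-C5 measuring 1.78 Å at the transition state. The forecast of 1.97 Å for C3-C5 proved 0.19 Å too long. On the breaking side the optimised structures have C8-C4 measuring 1.54 Å at the reactant end of the path and C8-C4 measuring 1.80 Å at the transition state. The forecast of 1.97 Å for C8-C4 proved 0.17 Å too long.

Charges are IAO charges and bond orders are Wiberg bond orders in the IAO basis, at B3LYP-D3(BJ)/def2-SVP. How far has each bond come at the transition state? The forming and the breaking bond carry a C3-C5 bond order of 0.69 at the transition state and a C8-C4 bond order of 0.67. Around C7 the ring has a C7-C8 bond order of 1.32 and a C3-C7 bond order of 1.30. Around C1 it has a C4-C1 bond order of 1.26 and a C1-C5 bond order of 1.25.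

The carbons that join come with C3 with a charge of -0.30 e at the reactant end of the path and C5 with a charge of -0.29 e. In the saddle region they appear as C3 with a charge of -0.24 e at the transition state and C5 with a charge of -0.23 e. The carbons that part come with C8 with a charge of -0.23 e at the reactant end of the path and C4 with a charge of -0.23 e. In the saddle region they appear as C8 with a charge of -0.24 e at the transition state and C4 with a charge of -0.24 e.

C3-C5 has covered 69% of the way to its product bond order, and C8-C4 has covered 32% of the way to its product bond order. C3-C5 is further along than C8-C4 at the transition state. As for the sequence, along the path C3-C5 changes before C8-C4, and along the path the bonds change in one stage. On average the two forming and breaking bonds stand at 51% of their change in bond order at the transition state. The blind forecast that the transition state would be central holds: this is a central transition state.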